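Which groups sit on the reacting atoms of `[F:1][C:5][F:3].c1ccc(O[C:4]#[C:6]c2ccccc2)cc1>>c1ccc(O[C:4]2=[C:6](c3ccccc3)[C@@:5]2([F:1])[F:3])cc1`? The step drawn here, read from left to right, is an addition of a singlet carbene to an alkyne (a cyclopropene forms).

On the left stand two molecules. The carbene `[F:1][C:5][F:3]` is one carbon, C5, carrying the fluorine atoms F1 and F3, with two bonds on it as drawn. The alkyne `[C:4](#[C:6]c1ccccc1)Oc1ccccc1` has a phenoxy group on C4, joined through its oxygen, and a phenyl group on C6, and its two triply bonded carbons bear different groups.

What stands on the right? One molecule, `FC1(F)C(Oc2ccccc2)=C1c1ccccc1`, built around a three-membered ring of carbon atoms.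

Which bonds are new? Two bonds form, C5-C4 and C5-C6, and C5 is common to both. C5 has four bonds in the product, where it is the ring carbon outside the double bond.

Which bond is gone? No drawn connection is lost outright. C4-C6, a triple bond in the alkyne, is a double bond in the product, and it lies inside the ring.

Where do the groups stand on the product side? The phenoxy oxygen is on C4 and the phenyl group on C6, one at each end of that double bond, and F1 and F3 are a pair on C5.

Each reaction energy is the difference between the separate, relaxed molecules of the two sides: what the product side has, less what the reactant side has; in this class two molecules become one; geometries, harmonic frequencies and energies are all computed at B3LYP-D3(BJ)/def2-SVP in the gas phase. This step's reaction energy: -64.6 kcal/mol in electronic energy, -60.7 kcal/mol with zero-point energy; the correction is +3.9 kcal/mol. Zero-point energy is what vibrations hold even at absolute zero; one molecule made from two has more vibrations than the two had together. Over all 22,029 computed steps in which two molecules become one, whatever their class, none larger than 28 non-hydrogen atoms, the correction has a median of +4.5 kcal/mol, and four in five lie between +3.4 kcal/mol and +5.6 kcal/mol; where no class is known, add 4.5 kcal/mol to the electronic reaction energy and keep a margin of 1.1 kcal/mol. That margin comes from the classes counted, most of them cycloadditions, and holds less often outside them. Among 239 counted steps of this class the median correction is +3.7 kcal/mol; +3.4 kcal/mol to +3.9 kcal/mol holds four in five; this step's own correction lies at the upper end of that range. Knowing the class sharpens the estimate: add 3.7 kcal/mol to the electronic reaction energy of a further step to reach the one with zero-point energy, margin 0.3 kcal/mol, as far as that range reaches from the median; the two margins come from how far the corrections scatter; the error of the level itself is in neither. Here the rule by the count of molecules yields -60.1 kcal/mol and the calculation -60.7 kcal/mol: a gap of 0.6 kcal/mol, inside that rule's margin of 1.1 kcal/mol. The class's rule yields -64.6 kcal/mol plus 3.7 kcal/mol, that is -60.9 kcal/mol, and leaves 0.2 kcal/mol to the computed -60.7 kcal/mol: inside the class's margin of 0.3 kcal/mol; here the class's rule comes nearer.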